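Look at the reaction as drawn, `C=C[N:8]=[N+:3]=[N-:5].C[C:1](C1CC1)=[CH2:4]>>C=C[N:8]1[N:3]=[N:5][CH2:4][C@:1]1(C)C1CC1`: you have to make two bonds, N8-C1 and N5-C4. C1 and C4 are the two carbons of the alkene. C1 carries a methyl group and a three-membered ring, and C4 is a bare methylene end. N8 is the azide nitrogen that bears the vinyl group, and N5 is the terminal nitrogen at the other end of the chain. What has to give way? C1-C4 drops to a single bond, and N8-N3 drops to a single bond. At the transition state the reacting atoms form a ring of five atoms. The step drawn here, read from left to right, is a 1,3-dipolar cycloaddition of an azide to an alkene.

What, then, is the barrier of this step? You have one saddle point, and you can quote several numbers for it, all correct. Which kind of energy do you take? From which zero do you count?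

Start with the plain convention. Unless something else is named, barriers are counted from the separated molecules and given in electronic energy, in the gas phase, at ωB97M-V/def2-TZVP//B3LYP-D3(BJ)/def2-SVP. On that footing the step has a barrier of 19.7 kcal/mol in electronic energy above the separated molecules at ωB97M-V/def2-TZVP//B3LYP-D3(BJ)/def2-SVP in the gas phase.

Now walk through the kinds of energy, one at a time. What does zero-point energy do? The step then shows a barrier of 20.6 kcal/mol in electronic energy with zero-point energy above the separated molecules at ωB97M-V/def2-TZVP//B3LYP-D3(BJ)/def2-SVP in the gas phase. And enthalpy? Here the calculation has a barrier of 20.1 kcal/mol in enthalpy above the separated molecules at ωB97M-V/def2-TZVP//B3LYP-D3(BJ)/def2-SVP in the gas phase. What happens with free energy? The same saddle point carries a barrier of 32.9 kcal/mol in free energy (harmonic, 1 atm) above the separated molecules at ωB97M-V/def2-TZVP//B3LYP-D3(BJ)/def2-SVP in the gas phase. Does the treatment of the low modes matter? For that treatment you read a barrier of 33.7 kcal/mol in free energy (low modes after Grimme, 1 atm) above the separated molecules at ωB97M-V/def2-TZVP//B3LYP-D3(BJ)/def2-SVP in the gas phase.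

There is one more choice to make. The standard state of a free energy for dissolved molecules is the fixed concentration at which each species is taken to stand, in place of a fixed gas pressure. Switch to it and you read a barrier of 31.0 kcal/mol in free energy (harmonic, 1 M) above the separated molecules at ωB97M-V/def2-TZVP//B3LYP-D3(BJ)/def2-SVP in the gas phase. With both changes in place the step carries a barrier of 31.8 kcal/mol in free energy (low modes after Grimme, 1 M) above the separated molecules at ωB97M-V/def2-TZVP//B3LYP-D3(BJ)/def2-SVP in the gas phase.

Now the zero. The two partners form a complex at the reactant end of the path, and that minimum is a starting point of its own. From there the step has a barrier of 23.8 kcal/mol in electronic energy above the complex of the two partners at ωB97M-V/def2-TZVP//B3LYP-D3(BJ)/def2-SVP in the gas phase. And the free energy from that same minimum? You read a barrier of 26.8 kcal/mol in free energy (harmonic, 1 atm) above the complex of the two partners at ωB97M-V/def2-TZVP//B3LYP-D3(BJ)/def2-SVP in the gas phase.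

Where does the step lead? The path has a reaction energy that comes to -21.9 kcal/mol in electronic energy between the minima at the two ends of the path at B3LYP-D3(BJ)/def2-SVP in the gas phase. The step shows a reaction energy that comes to -26.1 kcal/mol in electronic energy between the minima at the two ends of the path at ωB97M-V/def2-TZVP//B3LYP-D3(BJ)/def2-SVP in the gas phase.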